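`C[C:1](=[S:9])[O:7][c:6]1ccc(C#N)cc1`

Start with what sits around the reacting atoms. C6 is a ring carbon of a benzene ring, it carries O7, and a cyano group stands para to it on the ring. O7 links that ring to C1, and C1 carries a methyl group and a double bond to S9. The reaction as drawn is `C[C:1](=[S:9])[O:7][c:6]1ccc(C#N)cc1>>C[C:1]([S:9][c:6]1ccc(C#N)cc1)=[O:7]`. C6-S9 forms and C6-O7 breaks. In the same step, O7-C1 rises to a double bond and C1-S9 drops to a single bond. The step drawn here, read from left to right, is a 1,3 shift of an aryl group from oxygen to sulfur in O-aryl thiono compounds.

How high is the barrier for this step? And how far does that number move with the kind of energy, the level and the medium?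

For a starting point, the level is ωB97M-V/def2-TZVP//B3LYP-D3(BJ)/def2-SVP in the gas phase, the energies are given in electronic energy and a barrier is counted from the reactant at its lowest located minimum, unless something else is named. Getting over the saddle point from `CC(=S)Oc1ccc(C#N)cc1` takes a barrier that comes to 41.2 kcal/mol in electronic energy above the reactant at its lowest located minimum at ωB97M-V/def2-TZVP//B3LYP-D3(BJ)/def2-SVP in the gas phase.

Zero-point energy is the next kind to bring in, and here the calculation finds a barrier that comes to 39.5 kcal/mol in electronic energy with zero-point energy above the reactant at its lowest located minimum at ωB97M-V/def2-TZVP//B3LYP-D3(BJ)/def2-SVP in the gas phase. Enthalpy comes after it, with a barrier that comes to 39.5 kcal/mol in enthalpy above the reactant at its lowest located minimum at ωB97M-V/def2-TZVP//B3LYP-D3(BJ)/def2-SVP in the gas phase. Moving on to free energy, the step faces a barrier that comes to 40.0 kcal/mol in free energy (harmonic, 1 atm) above the reactant at its lowest located minimum at ωB97M-V/def2-TZVP//B3LYP-D3(BJ)/def2-SVP in the gas phase.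

The treatment of low modes after Grimme gives each vibration an entropy between that of a harmonic oscillator and that of a free rotor, nearer the rotor the softer the vibration, while zero-point energy and enthalpy stay harmonic. With that treatment, the step faces a barrier that comes to 39.8 kcal/mol in free energy (low modes after Grimme, 1 atm) above the reactant at its lowest located minimum at ωB97M-V/def2-TZVP//B3LYP-D3(BJ)/def2-SVP in the gas phase.

The standard state is the last thing to vary here. The harmonic treatment then gives a barrier that comes to 40.0 kcal/mol in free energy (harmonic, 1 M) above the reactant at its lowest located minimum at ωB97M-V/def2-TZVP//B3LYP-D3(BJ)/def2-SVP in the gas phase. The low-mode treatment gives a barrier that comes to 39.8 kcal/mol in free energy (low modes after Grimme, 1 M) above the reactant at its lowest located minimum at ωB97M-V/def2-TZVP//B3LYP-D3(BJ)/def2-SVP in the gas phase.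

Now keep the structures and change the method used for the energy. On the geometries optimised at B3LYP-D3(BJ)/def2-SVP, the saddle point's and those of the minima on both sides, the barrier in electronic energy above the reactant at its lowest located minimum in the gas phase comes to 39.5 kcal/mol at B3LYP-D3(BJ)/def2-SVP, 39.1 kcal/mol at B3LYP-D3(BJ)/6-31G(d), 37.5 kcal/mol at B3LYP-D3(BJ)/def2-TZVP, 41.4 kcal/mol at ωB97X-D/def2-TZVP and 41.2 kcal/mol at ωB97M-V/def2-TZVP. Set against the level of the geometries, going from B3LYP-D3(BJ)/def2-SVP to B3LYP-D3(BJ)/6-31G(d)//B3LYP-D3(BJ)/def2-SVP, in electronic energy in the gas phase, moves the barrier, counted from the reactant at its lowest located minimum, by 0.4 kcal/mol: the two values count as about the same. Next, going from B3LYP-D3(BJ)/def2-SVP to B3LYP-D3(BJ)/def2-TZVP//B3LYP-D3(BJ)/def2-SVP, in electronic energy in the gas phase, lowers the barrier, counted from the reactant at its lowest located minimum, by 2.0 kcal/mol. Then, going from B3LYP-D3(BJ)/def2-SVP to ωB97X-D/def2-TZVP//B3LYP-D3(BJ)/def2-SVP, in electronic energy in the gas phase, raises the barrier, counted from the reactant at its lowest located minimum, by 1.9 kcal/mol.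

What happens once a solvent model goes around the molecule? In one case, at B3LYP-D3(BJ)/def2-SVP, in electronic energy, a conductor-like polarizable continuum model of acetonitrile in place of the gas phase moves the barrier, counted from the reactant at its lowest located minimum, by 0.8 kcal/mol: the two values count as about the same. In a second, at B3LYP-D3(BJ)/def2-SVP, in electronic energy, the SMD (solvation model based on density) continuum model of acetonitrile in place of the gas phase moves the barrier, counted from the reactant at its lowest located minimum, by 0.8 kcal/mol: the two values count as about the same. In a third, at B3LYP-D3(BJ)/def2-SVP, in electronic energy, a conductor-like polarizable continuum model of toluene in place of the gas phase moves the barrier, counted from the reactant at its lowest located minimum, by 0.5 kcal/mol: the two values count as about the same. In a fourth, at B3LYP-D3(BJ)/def2-SVP, in electronic energy, the SMD (solvation model based on density) continuum model of toluene in place of the gas phase moves the barrier, counted from the reactant at its lowest located minimum, by 0.4 kcal/mol: the two values count as about the same.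

Where does the step lead, once `CC(=O)Sc1ccc(C#N)cc1` has formed? The step shows a -11.7 kcal/mol reaction energy in electronic energy between the minima at the two ends of the path at ωB97M-V/def2-TZVP//B3LYP-D3(BJ)/def2-SVP in the gas phase. A second level shows a -10.9 kcal/mol reaction energy in electronic energy between the minima at the two ends of the path at B3LYP-D3(BJ)/def2-SVP in the gas phase.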